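`CC[N:3]=[N+:7]=[N-:5].N#Cc1cccc([C:9]#[CH:8])c1`

I read the groups first. An ethyl group sits on N3 of the azide `CC[N:3]=[N+:7]=[N-:5]`. N7 stands in the middle of the azide chain, and N5 at its far end carries no group. The alkyne `[CH:8]#[C:9]c1cccc(C#N)c1` has an aryl ring on C9, and that ring has a cyano group meta to the triple bond. C8 holds a hydrogen. The whole step as drawn is `CC[N:3]=[N+:7]=[N-:5].N#Cc1cccc([C:9]#[CH:8])c1>>CC[n:3]1[n:7][n:5][cH:8][c:9]1-c1cccc(C#N)c1`. The step drawn here, read from left to right, is a 1,3-dipolar cycloaddition of an azide to an alkyne. Two bonds form: N3-C9 and N5-C8. The product holds a ring of five atoms, with the ethyl group and the aryl ring on neighbouring ring atoms.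

How high is the climb? The forecaster reasoned that the triple bond would lack a strongly withdrawing group of its own. It thought the aryl ring would conjugate weakly. It reasoned that the meta cyano group would act modestly, through induction. The forecaster judged the ethyl group to have little electronic influence. It expected the ethyl group and the aryl ring to approach on the same side. The forecaster concluded that this orientation should put the barrier on the higher side for thermal additions of this type.

What about the energy released? The forecaster reasoned that two pi bonds would be traded for two new sigma bonds. It expected a new ring conjugated to the aryl group, and a strongly exothermic step.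

Now I fix my terms. The level is ωB97M-V/def2-TZVP//B3LYP-D3(BJ)/def2-SVP in the gas phase and the energies are given in electronic energy, unless something else is named; a barrier is counted from the separated molecules. The calculation finds a barrier of 17.9 kcal/mol in electronic energy above the separated molecules at ωB97M-V/def2-TZVP//B3LYP-D3(BJ)/def2-SVP in the gas phase. The blind forecast of 26.0 kcal/mol for the barrier in electronic energy above the separated molecules at ωB97M-V/def2-TZVP//B3LYP-D3(BJ)/def2-SVP in the gas phase was 8.1 kcal/mol too high.

I commit to that number and change the kind of energy. Zero-point motion comes in next, and I write down a barrier of 18.5 kcal/mol in electronic energy with zero-point energy above the separated molecules at ωB97M-V/def2-TZVP//B3LYP-D3(BJ)/def2-SVP in the gas phase. The enthalpy of activation is the difference in enthalpy between the saddle point and the separated molecules. For this step I have a barrier of 18.1 kcal/mol in enthalpy above the separated molecules at ωB97M-V/def2-TZVP//B3LYP-D3(BJ)/def2-SVP in the gas phase. Free energy is next, and I note a barrier of 30.6 kcal/mol in free energy (harmonic, 1 atm) above the separated molecules at ωB97M-V/def2-TZVP//B3LYP-D3(BJ)/def2-SVP in the gas phase. The treatment of the low modes gives a barrier of 31.9 kcal/mol in free energy (low modes after Grimme, 1 atm) above the separated molecules at ωB97M-V/def2-TZVP//B3LYP-D3(BJ)/def2-SVP in the gas phase. A change of standard state gives a barrier of 28.7 kcal/mol in free energy (harmonic, 1 M) above the separated molecules at ωB97M-V/def2-TZVP//B3LYP-D3(BJ)/def2-SVP in the gas phase. With both changes in place I reach a barrier of 30.0 kcal/mol in free energy (low modes after Grimme, 1 M) above the separated molecules at ωB97M-V/def2-TZVP//B3LYP-D3(BJ)/def2-SVP in the gas phase.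

Now I keep the geometries and change the level. The barrier in electronic energy above the separated molecules in the gas phase, always with the saddle point and the minima on both sides as optimised at B3LYP-D3(BJ)/def2-SVP, comes to 12.3 kcal/mol at B3LYP-D3(BJ)/def2-SVP, 16.0 kcal/mol at M06-2X/6-31G(d), 20.5 kcal/mol at M06-2X/def2-TZVP, 20.0 kcal/mol at ωB97X-D/def2-TZVP and 17.9 kcal/mol at ωB97M-V/def2-TZVP. I take each one against the geometry's own level in turn. Set against B3LYP-D3(BJ)/def2-SVP, M06-2X/6-31G(d)//B3LYP-D3(BJ)/def2-SVP raises the barrier, counted from the separated molecules, by 3.7 kcal/mol, both in electronic energy in the gas phase. With the triple-zeta basis, set against B3LYP-D3(BJ)/def2-SVP, M06-2X/def2-TZVP//B3LYP-D3(BJ)/def2-SVP raises the barrier, counted from the separated molecules, by 8.2 kcal/mol, both in electronic energy in the gas phase. The third comparison is this: set against B3LYP-D3(BJ)/def2-SVP, ωB97X-D/def2-TZVP//B3LYP-D3(BJ)/def2-SVP raises the barrier, counted from the separated molecules, by 7.7 kcal/mol, both in electronic energy in the gas phase.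

Last I change the medium. Going from the gas phase to a conductor-like polarizable continuum model of acetonitrile at B3LYP-D3(BJ)/def2-SVP, in electronic energy, raises the barrier, counted from the separated molecules, by 2.1 kcal/mol. With the second model of that solvent, going from the gas phase to the SMD (solvation model based on density) continuum model of acetonitrile at B3LYP-D3(BJ)/def2-SVP, in electronic energy, raises the barrier, counted from the separated molecules, by 1.4 kcal/mol. The other solvent comes next, and going from the gas phase to a conductor-like polarizable continuum model of toluene at B3LYP-D3(BJ)/def2-SVP, in electronic energy, raises the barrier, counted from the separated molecules, by 1.3 kcal/mol. Its second model completes the set: going from the gas phase to the SMD (solvation model based on density) continuum model of toluene at B3LYP-D3(BJ)/def2-SVP, in electronic energy, moves the barrier, counted from the separated molecules, by 0.4 kcal/mol, which counts as about the same.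

Where does the step lead? The path closes with a -69.5 kcal/mol reaction energy in electronic energy between the minima at the two ends of the path at ωB97M-V/def2-TZVP//B3LYP-D3(BJ)/def2-SVP in the gas phase. The geometry's own level has a -67.0 kcal/mol reaction energy in electronic energy between the minima at the two ends of the path at B3LYP-D3(BJ)/def2-SVP in the gas phase. I also record a -74.3 kcal/mol reaction energy in electronic energy between the separate, relaxed molecules of the two sides at ωB97M-V/def2-TZVP//B3LYP-D3(BJ)/def2-SVP in the gas phase. The blind forecast of -60.0 kcal/mol for the reaction energy in electronic energy between the separate, relaxed molecules of the two sides at ωB97M-V/def2-TZVP//B3LYP-D3(BJ)/def2-SVP in the gas phase was 14.3 kcal/mol too high.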